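The bonds to make in `COC[NH2+:6][BH3-:3].CC[C:1](C(F)F)=[O:7]>>COC[NH:6][BH2:3].CC[C@H:1](C(F)F)[OH:7]` are H6-O7 and H3-C1, and the bonds to break are H6-N6 and B3-H3. The step drawn here, read from left to right, is a transfer of two hydrogens from an amine borane to a carbonyl group.

Take the left side atom by atom. In the amine borane, N6 carries a methoxymethyl group, B3, H6 and one other hydrogen, and it is drawn with a plus charge. B3 is drawn with a minus charge and carries three hydrogens, one of them H3. In the other molecule, C1 is the carbonyl carbon, joined to O7 by a double bond, and it carries an ethyl group and a difluoromethyl group. So two hydrogens have to travel from one molecule to the other. H6 leaves N6 for O7, and H3 leaves B3 for C1. N6 and B3 are neighbours, and so are C1 and O7, so the two hydrogens start on bonded atoms and end on bonded atoms. On the right side, C1 carries the former H3 and is drawn as a stereocentre, O7 carries the former H6, and C1-O7 drops to a single bond. N6 keeps one hydrogen, B3 keeps two, and both atoms are drawn uncharged. The methoxymethyl group on N6 and the ethyl and difluoromethyl groups on C1 are the same on both sides of the arrow.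

For the numbers that come, here the level is B3LYP-D3(BJ)/def2-SVP in the gas phase, energies are told in electronic energy and a barrier is measured from the complex of the two partners, save where something else is named. The charges are IAO charges and the bond orders are of Wiberg's kind, in the IAO basis.

Where on the way does the transition state stand? 41% of the stretch of the path in which the bonds change lies before the transition state. At that place, look at B3-H3 and H6-O7: the point at 41% of the stretch of the path in which the bonds change has an electronic energy at B3LYP-D3(BJ)/def2-SVP in the gas phase of 6.7 kcal/mol above the complex of the two partners, with 1.44 Å for H6-O7 (bond order 0.24), 1.38 Å for H3-C1 (0.42), 1.11 Å for H6-N6 (0.65), 1.38 Å for B3-H3 (0.50).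

How high is the climb to that point? The calculation finds a barrier of 6.7 kcal/mol in electronic energy above the complex of the two partners at B3LYP-D3(BJ)/def2-SVP in the gas phase. Beside it stands a barrier of 10.9 kcal/mol in electronic energy above the complex of the two partners at ωB97M-V/def2-TZVP//B3LYP-D3(BJ)/def2-SVP in the gas phase.

How far have the bonds come at the transition state? At the transition state the four forming and breaking bonds stand, on average, at 36% of their change in bond order; under 40% counts as early and over 60% as late, so it is early; the per cent of the stretch measures something else, the place on the way. Of the two hydrogens, compare the one on B3 with the one on N6: at the transition state, B3-H3 is further along than H6-N6. The path has a single stage.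

Then look at H6-O7 and H3-C1, the two new bonds: the point at 74% of the stretch of the path in which the bonds change has an electronic energy at B3LYP-D3(BJ)/def2-SVP in the gas phase of 8.0 kcal/mol below the complex of the two partners, with 0.99 Å for H6-O7 (bond order 0.75), 1.12 Å for H3-C1 (0.81), 1.73 Å for H6-N6 (0.12), 1.70 Å for B3-H3 (0.12). At 74% of that stretch the path is not yet at its end: the energy there lies 17.8 kcal/mol above the minimum at the product end of the path. In the calculation the step has a reaction energy that comes to -25.8 kcal/mol in electronic energy between the minima at the two ends of the path at B3LYP-D3(BJ)/def2-SVP in the gas phase.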